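`C[C:1](C)=[S+:6][O-:4].c1coc([C:3]#[CH:9])c1`

Two methyl groups sit on C1 of the sulfine `C[C:1](C)=[S+:6][O-:4]`, the carbon that carries the double bond to S6; S6 bears a formal positive charge and O4, bonded to it, a formal negative charge. In the partner `c1coc([C:3]#[CH:9])c1`, a furan ring sits on C3, attached through the ring carbon next to the furan oxygen, and C9, the other end of the triple bond, carries one hydrogen. The step is drawn as `C[C:1](C)=[S+:6][O-:4].c1coc([C:3]#[CH:9])c1>>C[C:1]1(C)[S:6][O:4][CH:9]=[C:3]1c1ccco1`. The step drawn here, read from left to right, is a 1,3-dipolar cycloaddition of a sulfine (a thiocarbonyl oxide) to an alkyne.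

The product `C[C:1]1(C)[S:6][O:4][CH:9]=[C:3]1c1ccco1` is a single neutral molecule with a ring of five atoms, running C1, S6, O4, C9, C3 and back to C1. Two bonds form: C1-C3 joins the carbon bearing the two methyl groups to the carbon bearing the furan ring, and O4-C9 joins the oxygen to the carbon bearing the hydrogen. C1-S6 drops to a single bond. C3-C9 drops to a double bond, which lies inside the new ring. No bond is drawn as broken outright, and both formal charges are gone on the product side.

The two levels differ in how the energy is computed, not in the structures: the geometries are those of B3LYP-D3(BJ)/def2-SVP; reaction energies are differences between the separate, relaxed molecules of the two sides; all energies are electronic energies in the gas phase. This step's reaction energy reads -60.4 kcal/mol at B3LYP-D3(BJ)/def2-SVP and -41.7 kcal/mol at B3LYP-D3(BJ)/def2-TZVP, a shift of +18.7 kcal/mol. Over 679 counted steps of this class, shifts run from +17.7 kcal/mol to +20.7 kcal/mol in eight cases of ten, with a median of +19.0 kcal/mol; this step, one of those counted, lies inside that span. For a further step of this class, the class's rule gives that step's reaction energy at B3LYP-D3(BJ)/def2-TZVP as the one at B3LYP-D3(BJ)/def2-SVP plus 19.0 kcal/mol; 1.7 kcal/mol is the margin (how far that span reaches from its median); that margin is on the change of level alone. This step by the rule: -60.4 kcal/mol plus 19.0 kcal/mol comes to -41.4 kcal/mol; the calculation at B3LYP-D3(BJ)/def2-TZVP has -41.7 kcal/mol, 0.3 kcal/mol away, inside the margin.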